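`[CH:9]#[N+:1][NH-:7].FC(F)(F)c1ccc([C:3]#[CH:2])cc1`

The ring of atoms in which the bonds change is a ring of five at the saddle point, with C9, N1 and N7 from one molecule and C2 and C3 from the other: `[CH:9]#[N+:1][NH-:7].FC(F)(F)c1ccc([C:3]#[CH:2])cc1>>FC(F)(F)c1ccc(-[c:3]2[cH:9][n:1][nH:7][cH:2]2)cc1`. The step drawn here, read from left to right, is a 1,3-dipolar cycloaddition of a nitrile imine to an alkyne.

Take the nitrile imine first, `[CH:9]#[N+:1][NH-:7]`. It is a chain of three heavy atoms. C9 bears one hydrogen and is triply bonded to N1. N1 carries the formal positive charge and a single bond to N7. N7 carries the formal negative charge and one hydrogen. The two ends of the chain, C9 and N7, therefore bear a hydrogen each and no other substituent.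

The alkyne, `FC(F)(F)c1ccc([C:3]#[CH:2])cc1`, is a terminal one, with a triple bond between C3 and C2. C2 bears one hydrogen. C3 bears a benzene ring, and that ring has a trifluoromethyl group para to C3. The benzene ring and its trifluoromethyl group carry no changing bond.

To draw the product, a chemist needs only the two ends of the chain and the two alkyne carbons. Two bonds form in this step. C9-C3 forms between the carbon end of the nitrile imine and the alkyne carbon that bears the aryl group. N7-C2 forms between the nitrogen end and the alkyne carbon that bears the hydrogen. In one Kekulé form of the product, C9-N1, a triple bond as drawn, drops to a double bond, and C3-C2 drops to a double bond as well. N1-N7 remains the link between the two nitrogens.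

What is new in the product is a pyrazole ring, with three ring atoms from the nitrile imine and two from the alkyne. It bears the aryl group on C3 and hydrogens on C9, C2 and N7, while N1 bears none, and neither nitrogen carries a formal charge.

B3LYP-D3(BJ)/def2-SVP for energies, geometries and harmonic frequencies alike, ideal gases at 298.15 K and 1 atm each; in this class two molecules meet at the saddle point, and barriers count from the separated molecules. The Gibbs free energy of activation is the electronic barrier plus the changes in zero-point energy and thermal enthalpy, plus the entropy term, which is minus the temperature times the change in entropy. A correction of +12.0 kcal/mol leads from 6.5 kcal/mol in electronic energy to 18.5 kcal/mol in free energy. The entropy term alone comes to +11.5 kcal/mol: at the saddle point two molecules move as one unit, and free motion has turned into vibration. In the 108 reactions counted for this class the median correction is +12.3 kcal/mol, four in five from +11.3 kcal/mol to +13.9 kcal/mol; here it lies inside that range. Among these reactions a correction of +12.3 kcal/mol brought the electronic barrier to the one in free energy, within a margin of 1.6 kcal/mol, in at least four cases in five. 6.5 kcal/mol plus 12.3 kcal/mol makes 18.8 kcal/mol; computed: 18.5 kcal/mol; the gap, 0.3 kcal/mol, lies inside the margin.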